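`CC(=O)[N-:4]/[N+:7](C)=[N:5]/C.COC(=O)O[CH:6]=[CH2:9]`

Which bonds have to be made and broken between N4, N5, N7, C6 and C9 in `CC(=O)[N-:4]/[N+:7](C)=[N:5]/C.COC(=O)O[CH:6]=[CH2:9]>>COC(=O)O[C@@H:6]1[N:4](C(C)=O)[N:7](C)[N:5](C)[CH2:9]1`? As drawn, from left to right, this step is a 1,3-dipolar cycloaddition of an azimine to an alkene. Take the azimine `C/[N:5]=[N+:7](\C)[N-:4]C(C)=O` on its own, and you find a chain of three nitrogens. At one end stands N4, which carries the formal negative charge and an acetyl group. In the middle stands N7, with the formal positive charge and a methyl group. At the other end stands N5, with a methyl group of its own and a double bond to N7. What about the alkene `[CH2:9]=[CH:6]OC(=O)OC`? Its two carbons are C6 and C9. C6 carries one hydrogen and the oxygen of the methoxycarbonyloxy group, and C9 is a methylene end. Now you can answer the question. Two bonds form: N5-C9 joins the methylene end to the nitrogen at the far end of the chain, and N4-C6 joins the acetyl-bearing nitrogen to the oxygen-bearing carbon. And what breaks? In the drawing, no atom leaves its partner: N5-N7 drops to a single bond, and C9-C6 drops to a single bond. What do you see in the product `COC(=O)O[C@H:6]1[CH2:9][N:5](C)[N:7](C)[N:4]1C(C)=O`? You see a five-membered ring of N4, N7, N5, C9 and C6, with no formal charge on any ring atom. C6 is drawn there as a stereocentre, with one configuration. The structures are the gas-phase ones throughout, and a solvent model is laid on them in single-point calculations; the barriers told here are electronic energies, all at B3LYP-D3(BJ)/def2-SVP; the zero of every barrier is the separated molecules. This step's barrier stands at 5.8 kcal/mol in the gas phase and at 7.5 kcal/mol in a conductor-like polarizable continuum model of toluene, and the shift is +1.7 kcal/mol. In the class as counted, 203 steps, the same change of medium shifts the barrier by +2.3 kcal/mol in the median, and by +1.0 kcal/mol to +3.5 kcal/mol in eight of ten; this step is one of the counted; it lies within that span. Turning to a further step of this class, the barrier in the conductor-like model of toluene is estimated as the one in the gas phase plus 2.3 kcal/mol; that estimate has a margin of 1.3 kcal/mol, the farthest that the span runs from its median; the margin takes up the spread of the shift: how near a continuum model comes to a real solvent is another matter; the margin of this class is larger than half of its median shift (1.3 kcal/mol against 2.3 kcal/mol): in eight of ten counted steps the barrier shifts the same way, by +1.0 kcal/mol at one end and +3.5 kcal/mol at the other. This step's barrier by the rule is 5.8 kcal/mol plus 2.3 kcal/mol, which is 8.1 kcal/mol, beside 7.5 kcal/mol computed in the conductor-like model of toluene, so that 0.6 kcal/mol lies between the two, inside the margin; without the 2.3 kcal/mol of the rule the gap is 1.7 kcal/mol. The path computed for this step runs through the exo saddle point. On the same geometries the more reliable ωB97M-V/def2-TZVP gives this step a gas-phase barrier of 13.3 kcal/mol.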